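Which bonds have to be made and broken in `C[C:9](C)=[O+:6][O-:8].Brc1ccc(C[OH:2])cc1>>C[C:9](C)([O:6][OH:8])[O:2]Cc1ccc(Br)cc1`, and what is each molecule on the two sides as drawn? C9-O2 and O8-H2 have to be made, and O2-H2 has to be broken, with H2 passing from O2 to O8. As drawn, from left to right, this step is an addition of the O-H bond of a single water or alcohol molecule across a carbonyl oxide, computed in the gas phase. The carbonyl oxide `C[C:9](C)=[O+:6][O-:8]` is built on a chain of C9, O6 and O8, in which C9 is double-bonded to O6. O6 carries the formal positive charge, and the terminal O8, bonded to O6 alone, carries the formal negative charge. C9 bears two methyl groups. The alcohol `[OH:2]Cc1ccc(Br)cc1` is a benzene ring with two substituents on opposite ring carbons, a bromine atom and a methylene group. O2 is bonded to that methylene carbon and holds H2. The product `C[C:9](C)([O:6][OH:8])[O:2]Cc1ccc(Br)cc1` is a single neutral molecule with no formal charges. In it C9-O6 drops to a single bond, and C9 has four single bonds: to the two methyl carbons, to O6 and to O2. O6 and O8 form a hydroperoxy group on C9, with H2 at its end on O8. O2 is an ether oxygen linking C9 to the methylene carbon of the bromobenzyl unit.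

All energies are electronic energies in the gas phase; only the level of the energy changes: the geometries are those of B3LYP-D3(BJ)/def2-SVP; a reaction energy is the difference between the separate, relaxed molecules of the two sides. For this step the calculation gives a reaction energy of -37.0 kcal/mol at B3LYP/def2-SVP and of -44.1 kcal/mol at B3LYP-D3(BJ)/def2-SVP: the reaction energy shifts by -7.1 kcal/mol. Among the 95 steps counted for this class, shifts run from -6.9 kcal/mol to -2.8 kcal/mol in eight cases of ten, with a median of -4.5 kcal/mol; this step is among those counted and lies under that span. With a further step of this class in hand, the estimate of the reaction energy at B3LYP-D3(BJ)/def2-SVP is the value at B3LYP/def2-SVP less 4.5 kcal/mol, give or take 2.4 kcal/mol, that span's farthest reach from its median; that margin is on the change of level alone. Worked on this step, -37.0 kcal/mol less 4.5 kcal/mol makes -41.5 kcal/mol, where B3LYP-D3(BJ)/def2-SVP gives -44.1 kcal/mol; 2.6 kcal/mol apart, outside the margin.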